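`c1cc([CH2:10]/[CH:11]=[CH:4]\[CH:8]=[CH:7]/[CH:5]=[CH2:6])co1>>c1cc(/[CH:10]=[CH:11]/[CH:4]=[CH:8]\[CH:7]=[CH:5]/[CH3:6])co1`

`C1CC([CH2:10]/[CH:11]=[CH:4]\[CH:8]=[CH:7]/[CH:5]=[CH2:6])C1>>C1CC(/[CH:10]=[CH:11]/[CH:4]=[CH:8]\[CH:7]=[CH:5]/[CH3:6])C1`

Read from left to right, both reactions drawn here are of one class: each is a [1,7]-sigmatropic hydrogen shift.

The one change between the two structures: the 3-furyl member carries a 3-furyl group where the cyclobutyl member carries a cyclobutyl group, and every other atom of the drawing is the same. Note for later: each reactant is an open seven-carbon chain, running C10, C11, C4, C8, C7, C5, C6. C10 is a methylene carbon bearing the ring group and H10. Then come three double bonds in a row, C11 to C4, C8 to C7 and C5 to C6, with C6 as the methylene end of the chain. In the 3-furyl member the ring is a furan ring, joined to C10 through a ring carbon that has no bond to the oxygen; in the cyclobutyl member it is an all-carbon ring, joined to C10 through a ring carbon. The bond changes are the same in both: H10-C10 breaks and H10-C6 forms. Along the chain, C11-C4, C8-C7 and C5-C6 each drops to a single bond, while C10-C11, C4-C8 and C7-C5 each rises to a double bond. The changed group sits directly on C10, an atom that loses a bond. Each product has a methyl end at C6 and keeps its ring group on C10.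

The zero of both barriers is the reactant at its lowest located minimum; two barriers that lie 1.0 kcal/mol or less apart count as too close to call; the geometries come from the gas phase for both media; all barriers here are electronic energies from one level, B3LYP-D3(BJ)/def2-SVP.

For the 3-furyl member the barrier in the gas phase is 18.8 kcal/mol, for the cyclobutyl member it is 20.7 kcal/mol; the gap is 1.9 kcal/mol, and the lower barrier is the 3-furyl member's.

The 3-furyl member's barrier stands at 19.5 kcal/mol and the cyclobutyl member's at 21.3 kcal/mol in a conductor-like polarizable continuum model of acetonitrile; the 3-furyl member's is the lower by 1.8 kcal/mol.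

Going from the gas phase to the conductor-like model of acetonitrile, the barrier of the 3-furyl member moves by +0.7 kcal/mol, that of the cyclobutyl member by +0.6 kcal/mol; the cyclobutyl member's barrier less the 3-furyl member's makes a gap of +1.9 kcal/mol before the change and of +1.8 kcal/mol after, a move of 0.1 kcal/mol.

Taking the counted pairs of the class together, 164 pairs of 66 reactions, 0.5 kcal/mol is the median size of a barrier's move and 0.1 kcal/mol that of a gap's; eight of ten gaps move by 0.5 kcal/mol or less; where the gap is called in the gas phase, in 102 pairs, the order holds in the conductor-like model of acetonitrile in 95, turns in none and is too close to call in 7; this pair is among those counted.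

Where a further pair of the class comes in, carry the gap over from the gas phase to the conductor-like model of acetonitrile unchanged and allow 0.5 kcal/mol, which covers eight cases of ten; a barrier by itself moves by 0.5 kcal/mol in the median, at least twice as far as a gap (0.1 kcal/mol); these numbers leave aside how near the continuum model comes to the truth.

The gap of this pair moves by 0.1 kcal/mol, which lies within the 0.5 kcal/mol that covers eight cases of ten; and the order stands: the lower barrier is the 3-furyl member's in the gas phase and in the conductor-like model of acetonitrile.

How often such an estimate holds was counted on some computed cases of the class; for further cases it may hold less often.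

B3LYP-D3(BJ)/def2-SVP puts the gas-phase barriers too low: on the same geometries ωB97M-V/def2-TZVP gives 26.0 kcal/mol for the 3-furyl member and 26.9 kcal/mol for the cyclobutyl member. By those values the two barriers are too close to rank. In acetonitrile, by the same solvent shifts as above, they become 26.7 kcal/mol for the 3-furyl member and 27.5 kcal/mol for the cyclobutyl member, so there the two barriers are too close to rank.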